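`COC(=O)c1cc[c:3]([O:1]/[C:8](C(F)(F)F)=[N:6]/C)cc1`

C3-N6 forms and C3-O1 breaks in the step `COC(=O)c1cc[c:3]([O:1]/[C:8](C(F)(F)F)=[N:6]/C)cc1>>COC(=O)c1cc[c:3]([N:6](C)[C:8](C(F)(F)F)=[O:1])cc1`.

As drawn, from left to right, this step is a Chapman rearrangement.

What is the molecule on the left? It is an aryl imidate. A benzene ring carries a methyl ester group on one carbon and the oxygen O1 on the opposite carbon, C3. O1 links C3 to C8. C8 bears a trifluoromethyl group and stands in a double bond to N6, and the remaining partner of N6 is a methyl group.

What is the molecule on the right? It is an amide of trifluoroacetic acid, an isomer of the molecule on the left. N6 has three carbon partners: the ring carbon C3, the carbonyl carbon C8 and the carbon of its methyl group. O1 has C8 as its one partner, as the carbonyl oxygen.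

Which bond is new, and which is gone? C3-N6 forms, and it joins the ring directly to nitrogen. C3-O1 breaks, and the ring no longer bears oxygen. C3 passes from O1 to N6, two atoms that are both bonded to C8.

What becomes of the bonds at C8? O1-C8 rises to a double bond, and C8-N6 drops to a single bond. The trifluoromethyl group stands on C8 on both sides of the arrow.

Does either side carry a formal charge? Neither does.

Both levels are run on one set of geometries, from B3LYP-D3(BJ)/def2-SVP; a reaction energy is the difference between the reactant and the product, each at its lowest located minimum; the energies are electronic, in the gas phase. This step's reaction energy reads -18.4 kcal/mol at B3LYP/def2-SVP and -20.8 kcal/mol at B3LYP-D3(BJ)/def2-SVP; that is a shift of -2.4 kcal/mol. Over 151 counted steps of this class, the median shift is -2.4 kcal/mol, with eight of ten between -3.4 kcal/mol and -1.7 kcal/mol; this step, one of those counted, lies inside that span. For a further step in this class, its reaction energy at B3LYP/def2-SVP less 2.4 kcal/mol stands for the one at B3LYP-D3(BJ)/def2-SVP, allowing 1.0 kcal/mol (how far that span reaches from its median); the margin tells how well the one level can stand in for the other in this class, not how accurate either is. Worked on this step, -18.4 kcal/mol less 2.4 kcal/mol makes -20.8 kcal/mol: the value at B3LYP-D3(BJ)/def2-SVP, to the tenth.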